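Drawn as `CC(=O)[CH:4]=[N+:1]=[N-:2].COC[CH:9]=[S:6]>>COC[C@@H:9]1[N:2]=[N:1][C@H:4](C(C)=O)[S:6]1`, the step has two bonds to make, C4-S6 and N2-C9. The step drawn here, read from left to right, is a 1,3-dipolar cycloaddition of a diazo compound to a thiocarbonyl group.

The diazo partner, `CC(=O)[CH:4]=[N+:1]=[N-:2]`, holds the chain C4, N1, N2: N1 carries the formal positive charge and the terminal N2 the formal negative one. C4 bears one hydrogen and an acetyl group, whose carbonyl carbon is bonded directly to C4. The thiocarbonyl partner, `COC[CH:9]=[S:6]`, is a thioaldehyde: S6 is doubly bonded to C9, and C9 bears one hydrogen and a methoxymethyl group. C4-N1 drops to a single bond, and S6-C9 drops to a single bond. The ring of the product, `COC[C@@H:9]1[N:2]=[N:1][C@H:4](C(C)=O)[S:6]1`, has five members, S6, C4, N1, N2 and C9, with S6 between the two carbons and the two nitrogens adjacent. The product is neutral, with no formal charge on N1 or N2. C4 and C9 are stereocentres as drawn.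

All barriers rest on electronic energies from B3LYP-D3(BJ)/def2-SVP; nothing was optimised in a solvent model: the gas-phase geometries are kept, and the energy in such a model is computed on them as they are; a barrier is counted from the separated molecules. For this step the calculation gives a barrier of 3.3 kcal/mol in the gas phase and of 4.2 kcal/mol in a conductor-like polarizable continuum model of toluene: a change of +0.9 kcal/mol. Among the steps counted for the class, 46 in all, the same change of medium shifts the barrier by +0.9 kcal/mol in the median, and by +0.4 kcal/mol to +1.4 kcal/mol in eight of ten; this step belongs to those counted and lies within that span. When a further step of the class is taken up, add 0.9 kcal/mol to its barrier in the gas phase to estimate the one in the conductor-like model of toluene; the margin that goes with the estimate is 0.5 kcal/mol, the span's greatest distance from the median; the margin tells how well the one medium's barrier can stand in for the other's, nothing on the continuum model's accuracy; more than half of the median shift is margin here (0.5 kcal/mol of 0.9 kcal/mol): the direction carries to a further step, the size much less so. Put to this step, the rule gives 3.3 kcal/mol plus 0.9 kcal/mol, or 4.2 kcal/mol: to the tenth the barrier computed in the conductor-like model of toluene; had nothing been added, 0.9 kcal/mol would lie between the two.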